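`C[C:5]#[N+:8][N-:6][C:1](c1ccc([N+](=O)[O-])cc1)=[O:4]`

The one bond I have to make is C5-O4, in this step: `C[C:5]#[N+:8][N-:6][C:1](c1ccc([N+](=O)[O-])cc1)=[O:4]>>C[c:5]1[n:8][n:6][c:1](-c2ccc([N+](=O)[O-])cc2)[o:4]1`. The drawing breaks no bond outright. The step drawn here, read from left to right, is a ring closure of an N-acyl nitrile imine to a 1,3,4-oxadiazole. On the left, C5 carries the methyl group and is triple-bonded to N8. N8 is bonded to N6, and N6 to C1, which holds O4 as a carbonyl oxygen and also carries the nitrophenyl ring. On the right, C5, N8, N6, C1 and O4 make a five-membered ring. C1-O4 drops to a single bond, C5-N8 drops to a double bond, and N6-C1 rises to a double bond.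

What I want to know as a chemist is plain. How high is the climb to the saddle point? What happens to that figure when the kind of energy changes? And from where is the climb counted?

To talk about numbers I need a convention: energies are given in electronic energy at ωB97M-V/def2-TZVP//B3LYP-D3(BJ)/def2-SVP in the gas phase, unless something else is named, and a barrier is counted from the reactant at its lowest located minimum. In those terms the calculation gives a 5.3 kcal/mol barrier in electronic energy above the reactant at its lowest located minimum at ωB97M-V/def2-TZVP//B3LYP-D3(BJ)/def2-SVP in the gas phase. Now I go through the other kinds of energy, one at a time. Next in line is a 4.8 kcal/mol barrier in electronic energy with zero-point energy above the reactant at its lowest located minimum at ωB97M-V/def2-TZVP//B3LYP-D3(BJ)/def2-SVP in the gas phase. Enthalpy brings me to a 4.2 kcal/mol barrier in enthalpy above the reactant at its lowest located minimum at ωB97M-V/def2-TZVP//B3LYP-D3(BJ)/def2-SVP in the gas phase. Free energy comes next, and the harmonic treatment gives a 5.8 kcal/mol barrier in free energy (harmonic, 1 atm) above the reactant at its lowest located minimum at ωB97M-V/def2-TZVP//B3LYP-D3(BJ)/def2-SVP in the gas phase.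

The treatment of low modes after Grimme gives each vibration an entropy between that of a harmonic oscillator and that of a free rotor, closer to the rotor the softer the vibration, and it keeps zero-point energy and enthalpy harmonic. With the low modes handled that way, the calculation has a 5.4 kcal/mol barrier in free energy (low modes after Grimme, 1 atm) above the reactant at its lowest located minimum at ωB97M-V/def2-TZVP//B3LYP-D3(BJ)/def2-SVP in the gas phase.

The standard state is the last thing to change. The harmonic treatment then gives a 5.8 kcal/mol barrier in free energy (harmonic, 1 M) above the reactant at its lowest located minimum at ωB97M-V/def2-TZVP//B3LYP-D3(BJ)/def2-SVP in the gas phase. The Grimme treatment gives a 5.4 kcal/mol barrier in free energy (low modes after Grimme, 1 M) above the reactant at its lowest located minimum at ωB97M-V/def2-TZVP//B3LYP-D3(BJ)/def2-SVP in the gas phase.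

The drawn step has one reactant, and its path has a minimum at the reactant end, a starting point of its own. From there the calculation puts a 5.3 kcal/mol barrier in electronic energy above the minimum at the reactant end of the path at ωB97M-V/def2-TZVP//B3LYP-D3(BJ)/def2-SVP in the gas phase.

That leaves the place where the step leads. The path ends with a -30.8 kcal/mol reaction energy in electronic energy between the minima at the two ends of the path at B3LYP-D3(BJ)/def2-SVP in the gas phase. The ring closure shows a -38.8 kcal/mol reaction energy in electronic energy between the minima at the two ends of the path at ωB97M-V/def2-TZVP//B3LYP-D3(BJ)/def2-SVP in the gas phase.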